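What happens along the path when this epoxide rearranges: `C[C:1](O)(C1[O:8][C:9]1(C)C)[CH3:5]>>C[C:1]1(O)C([C:9](C)(C)[CH3:5])[O:8]1`?

Start with the groups as drawn. C1 carries a hydroxyl group and two methyl groups, one of which is C5. C1 is also joined to the ring carbon that bears one hydrogen. The epoxide ring holds that carbon, O8 and C9, and C9 carries two methyl groups. In the product as drawn, C1, O8 and the same ring carbon make up the epoxide ring. C1 holds its hydroxyl group and one methyl group, and C9 stands outside the ring with three methyl groups. So two bonds form, C9-C5 and C1-O8, and two bonds break, C1-C5 and C9-O8.

What would one foresee from the structures alone? The forecaster reasoned that a shift with no catalyst and no charge would be costly. It expected C9-O8 to loosen first. It reasoned that breaking this bond would build cationic character on the tertiary centre C9 and that this would pull the methyl across. The forecaster thought that C1-O8 could form only once the methyl had moved substantially. It pictured two recognisable stages around a single saddle, ring opening with methyl shift and then ring closure. The forecaster expected the overall energy change to be small and the transition state to sit central, roughly midway between the two ends.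

Now to the calculation. Unless something else is named, an energy here is an electronic energy at B3LYP-D3(BJ)/def2-SVP in the gas phase, and a barrier is counted from the minimum at the reactant end of the path. Also, the bond orders are of Wiberg's kind, in the IAO basis.

Take C9-O8 and C1-C5. In the calculation, 26% into the stretch of the path in which the bonds change, the electronic energy at B3LYP-D3(BJ)/def2-SVP in the gas phase stands at 64.6 kcal/mol above the minimum at the reactant end of the path; C9-C5 is 2.39 Å long (bond order 0.05), C1-O8 is 2.55 Å long (0.10), C1-C5 is 1.60 Å long (0.96), C9-O8 is 2.25 Å long (0.44).

Where does the transition state lie? The transition state comes at 42% of the stretch of the path in which the bonds change. The blind forecast that the transition state would be central holds: judged by how far the bond changes have come at the transition state, 47% on average (under 40% early, over 60% late), the transition state is central; the per cent of the stretch says where it lies on the way, which is another measure.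

How high is the saddle? The climb comes out as a 93.1 kcal/mol barrier in electronic energy above the minimum at the reactant end of the path at ωB97M-V/def2-TZVP//B3LYP-D3(BJ)/def2-SVP in the gas phase. Beside it stands an 89.8 kcal/mol barrier in electronic energy above the minimum at the reactant end of the path at B3LYP-D3(BJ)/def2-SVP in the gas phase. The blind forecast of 55.0 kcal/mol for the barrier in electronic energy above the minimum at the reactant end of the path at B3LYP-D3(BJ)/def2-SVP in the gas phase was 34.8 kcal/mol too low.

Do the bonds change together or one after the other? The blind forecast that the path would run in two stages does not hold: the path runs in one stage. Then the sequence. The forecast that C9-O8 would change before C1-O8 along the path holds: along the path C1-O8 lags behind C9-O8. C9-O8 reaches half of its change at 24% of the stretch of the path in which the bonds change, and C1-O8 reaches half of its change at 76% of that stretch. The methyl carbon C5 has two bonds to watch. C1-C5 reaches half of its change at 42% of that stretch, and C9-C5 reaches half of its change at 43% of that stretch.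

Now look at C1-O8 and C9-C5. Here, 99% into the stretch of the path in which the bonds change, the electronic energy at B3LYP-D3(BJ)/def2-SVP in the gas phase stands at 16.3 kcal/mol above the minimum at the reactant end of the path; C9-C5 is 1.54 Å long (bond order 0.99), C1-O8 is 1.67 Å long (0.73), C1-C5 is 2.84 Å long (0.01), C9-O8 is 2.63 Å long (0.04).

The point at 99% of that stretch is not the path's end: its energy stands 19.6 kcal/mol above the minimum at the product end of the path. The calculation gives a -3.3 kcal/mol reaction energy in electronic energy between the minima at the two ends of the path at B3LYP-D3(BJ)/def2-SVP in the gas phase.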